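`FC(F)(F)c1ccc(/[CH:4]=[CH:6]\[CH2:2][N:9]=[N+:3]=[N-:8])cc1`

The single change sits on C4: one member carries a 4-(trifluoromethyl)phenyl group there, the other a tert-butyl group. Every other atom of the two structures is the same. The reactions as drawn are `FC(F)(F)c1ccc(/[CH:4]=[CH:6]\[CH2:2][N:9]=[N+:3]=[N-:8])cc1>>FC(F)(F)c1ccc([C@@H:4]([N:8]=[N+:3]=[N-:9])[CH:6]=[CH2:2])cc1` and `CC(C)(C)/[CH:4]=[CH:6]\[CH2:2][N:9]=[N+:3]=[N-:8]>>CC(C)(C)[C@H:4]([CH:6]=[CH2:2])[N:8]=[N+:3]=[N-:9]`. Reading them, C4 begins as one end of the double bond C6-C4, and C2 carries the azide through N9. N8, the free end of the azide, is the atom that reaches C4. N8-C4 forms, N9-C2 breaks, C6-C4 drops to a single bond and C2-C6 rises to a double bond, in the same step. The varied group stands on an atom that gains a bond, and C2, the carbon that loses one, lies at the other end of the three-carbon chain.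

A sceptic wants several things established here. Does the swap on C4 alter the barrier at all, and in which direction? Does it touch only the bond forming at C4, or also the bond breaking at C2? Does it alter where the step ends?

Any comparison of energies needs its terms: the level is ωB97M-V/def2-TZVP//B3LYP-D3(BJ)/def2-SVP in the gas phase and the energies are given in electronic energy, unless something else is named; a barrier is counted from the reactant at its lowest located minimum. For the barrier itself, going from the tert-butyl member to the 4-(trifluoromethyl)phenyl member raises the barrier in electronic energy above the reactant at its lowest located minimum at ωB97M-V/def2-TZVP//B3LYP-D3(BJ)/def2-SVP in the gas phase by 2.0 kcal/mol, from 26.4 kcal/mol to 28.4 kcal/mol.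

The transition states come next, bond by bond, and describing them takes a definition: bond orders are Wiberg bond orders in the IAO basis and charges are IAO charges, at B3LYP-D3(BJ)/def2-SVP. The group stands on C4. The next bond to ask about is N8-C4. Has it outrun N9-C2 in either member? At the transition state of the 4-(trifluoromethyl)phenyl member, N8-C4 is less advanced than N9-C2, and at the transition state of the tert-butyl member, N8-C4 is less advanced than N9-C2.

That gives an ordering of the bonds and still lacks a measure. How far has the breaking bond travelled in each member? N9-C2 has covered 66% of the way to its product bond order at the transition state of the 4-(trifluoromethyl)phenyl member, and N9-C2 has covered 61% of the way to its product bond order at the transition state of the tert-butyl member.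

What about the forming bond's share of its change, and the charges on the reacting atoms? The two members are about the same in the share of its change in bond order that N8-C4 has made, the charge on N8, the charge on N9, the charge on C2 and the charge on C4, all at the transition state.

Where along the path does each saddle point stand? The transition state is central in both members.

Where does each reaction end, measured against its own start? The reaction energy in electronic energy between the separate, relaxed molecules of the two sides at ωB97M-V/def2-TZVP//B3LYP-D3(BJ)/def2-SVP in the gas phase for the tert-butyl member, -4.3 kcal/mol, is lower than that for the 4-(trifluoromethyl)phenyl member, 0.3 kcal/mol.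

One check remains for the sceptic: what does the barrier comparison look like with the method that produced the geometries? The barrier in electronic energy above the reactant at its lowest located minimum at B3LYP-D3(BJ)/def2-SVP in the gas phase for the tert-butyl member, 24.3 kcal/mol, is lower than that for the 4-(trifluoromethyl)phenyl member, 26.7 kcal/mol.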